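Take `C[CH2:9][CH2:2][O:8][C:4](C)=[O:3]>>C[CH:9]=[CH2:2].C[C:4](=[O:8])[OH:3]` and list the bonds to make and break: H9-O3 forms, while H9-C9 and C2-O8 break. As drawn, from left to right, this step is an ester pyrolysis (syn elimination of an acid from a carboxylic or carbonic ester). On the left stands one molecule, the ester `C[CH2:9][CH2:2][O:8][C:4](C)=[O:3]`, propyl acetate. In its propyl chain, C2 is the methylene carbon bonded to the ester oxygen O8, and C9, the neighbouring carbon, bears H9 and a methyl group. On the other side of O8 stands C4, the carbonyl carbon, which bears a methyl group and the doubly bonded O3. On the right stand two molecules, propene `[CH2:2]=[CH:9]C` and acetic acid `C[C:4](=[O:8])[OH:3]`. H9 passes from C9 to O3, which becomes the hydroxyl oxygen of the acid. C9-C2 rises to a double bond, the alkene of propene. O8-C4 rises to a double bond, and C4-O3 drops to a single bond. At the transition state the reacting atoms form a ring of six atoms. One set of geometries, optimised at B3LYP-D3(BJ)/def2-SVP, serves both levels; all energies are electronic energies in the gas phase; a reaction energy is the difference between the separate, relaxed molecules of the two sides. This step's reaction energy is 19.9 kcal/mol at B3LYP-D3(BJ)/def2-SVP and 14.8 kcal/mol at B3LYP-D3(BJ)/def2-TZVP: a shift of -5.1 kcal/mol. In this class, with 220 steps counted, the shift has its median at -5.3 kcal/mol; -6.3 kcal/mol to -4.7 kcal/mol holds eight of ten; not among those counted, this step lies inside that span. With a further step of this class in hand, take 5.3 kcal/mol off its reaction energy at B3LYP-D3(BJ)/def2-SVP to estimate the one at B3LYP-D3(BJ)/def2-TZVP, with a margin of 1.0 kcal/mol (how far the span above reaches from its median); that margin is on the change of level alone. For this step the rule yields 19.9 kcal/mol less 5.3 kcal/mol, that is 14.6 kcal/mol; the value computed at B3LYP-D3(BJ)/def2-TZVP is 14.8 kcal/mol, a gap of 0.2 kcal/mol, inside the margin.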